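The question: for the step `c1cc([CH:10]=[CH2:3])cs1.Fc1c(F)c(F)c([C:2](=[O:4])[O:1][OH:7])c(F)c1F>>c1cc([C@@H:10]2[CH2:3][O:7]2)cs1.Fc1c(F)c(F)c([C:2]([OH:4])=[O:1])c(F)c1F`, how high is the barrier and what does the transition state look like? What the forecaster could see were the structures, the bonds that change, the level and the medium; what it could not see was any number from the calculation.

As drawn, from left to right, this step is an epoxidation of an alkene by a peracid (the Prilezhaev reaction).

Partner A is `[CH2:3]=[CH:10]c1ccsc1`, which bears C3 and C10, and partner B is `[O:4]=[C:2]([O:1][OH:7])c1c(F)c(F)c(F)c(F)c1F`, which bears O1, C2, O4, H7 and O7. Read off the drawing, C10 carries the thiophene ring and C3 is the terminal methylene end of the double bond. Partner B carries five fluorine atoms on its benzene ring. Two bonds break, O7-H7 and O7-O1, and three form, C3-O7, C10-O7 and H7-O4. C3-C10 drops to a single bond, C2-O4 drops to a single bond and O1-C2 rises to a double bond. The new ring in the product has three atoms: one oxygen and two carbons.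

The forecaster reasoned that the thiophene ring on C10 would make the alkene nucleophilic. It reasoned that the five fluorine atoms would make partner B a stronger electrophile. The forecaster concluded that both effects should lower the barrier against a simple alkene with a simple peracid. The forecaster expected an uneven approach of O7: the bond to C3 should be the shorter and more developed one. The bond to C10 should trail, since the ring should stabilize any positive charge that develops on C10. The forecaster reasoned that the O7-O1 bond would be only partly stretched at the saddle point. It expected the hydrogen to have hardly begun its move. It expected both forming ring bonds to stay long against their final lengths. It concluded that the transition state should lie early.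

Start with the bond to the terminal carbon, where the optimised saddle point has a C3-O7 distance of 1.98 Å at the transition state. The forecast of 2.02 Å for C3-O7 proved 0.04 Å too long, which counts as a hit. The bond to the ring-bearing carbon comes next, with a C10-O7 distance of 2.38 Å. The forecast of 2.30 Å for C10-O7 proved 0.08 Å too short, which counts as a hit. For the migrating hydrogen, the path has an O7-H7 distance of 0.99 Å at the reactant end of the path and then an O7-H7 distance of 1.00 Å at the transition state. Its new partner stands at an H7-O4 distance of 1.75 Å. The oxygen-oxygen link has an O7-O1 distance of 1.42 Å at the reactant end of the path and then an O7-O1 distance of 1.80 Å at the transition state.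

Lengths alone leave open how far each bond has come. By bond order is meant the Wiberg bond order in the IAO basis, by charge the IAO charge, at B3LYP-D3(BJ)/def2-SVP. Of the two ring bonds, the bond order of C3-O7 at the transition state, 0.35, is larger than that of C10-O7, 0.15. C3-O7 has made 38% of its change in bond order at the transition state, and C10-O7 has made 17% of its change in bond order. Around O7, the bond order of O7-O1 at the transition state, 0.53, is smaller than that of O7-H7, 0.75. O7-O1 has made 46% of its change in bond order at the transition state, while O7-H7 has made 4% of its change in bond order. Within the acid group the saddle point carries O1-C2 with a bond order of 1.30 and C2-O4 with a bond order of 1.63. On average the several forming and breaking bonds stand at 22% of their change in bond order. On the position of the saddle point, the blind forecast that the transition state would be early holds: the saddle point is early. The path runs in two stages through a single transition state, with no minimum between them. In that sequence, along the path O7-O1 changes before O7-H7, and along the path H7-O4 and O7-H7 change together.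

Which way does charge flow between the partners? The gap from the HOMO of partner B to the LUMO of partner A at B3LYP-D3(BJ)/def2-SVP, 6.9 eV, is larger than the gap from the HOMO of partner A to the LUMO of partner B at B3LYP-D3(BJ)/def2-SVP, 3.8 eV. At the saddle point, partner A has given up 0.33 e of charge at the transition state, and partner B has taken up 0.33 e of charge at the transition state. On the acid side the path carries -0.15 e on O1 at the reactant end of the path and then -0.31 e on O1 at the transition state.

Now the energies: here the level is ωB97M-V/def2-TZVP//B3LYP-D3(BJ)/def2-SVP in the gas phase, energies are told in electronic energy and a barrier is measured from the complex of the two partners, save where something else is named. The cost of reaching the saddle point splits into three terms: the 1.9 kcal/mol of electronic energy to distort partner A, the 22.9 kcal/mol of electronic energy to distort partner B and the electronic interaction energy of -16.2 kcal/mol between them add up to the barrier of 8.6 kcal/mol in electronic energy above the separated molecules at B3LYP-D3(BJ)/def2-SVP in the gas phase. The path as a whole carries a -52.9 kcal/mol reaction energy in electronic energy between the minima at the two ends of the path at ωB97M-V/def2-TZVP//B3LYP-D3(BJ)/def2-SVP in the gas phase. The climb itself comes out as a 28.7 kcal/mol barrier in electronic energy above the complex of the two partners at ωB97M-V/def2-TZVP//B3LYP-D3(BJ)/def2-SVP in the gas phase. The blind forecast of 12.0 kcal/mol for the barrier in electronic energy above the complex of the two partners at ωB97M-V/def2-TZVP//B3LYP-D3(BJ)/def2-SVP in the gas phase proved 16.7 kcal/mol too low.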